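In `N(c1[c:4]([O-:8])nccn1)c1ccc(cc1)-c1ccc(cc1)F.C[CH2:5][Br:7]>>c1(nccn[c:4]1[O:8][CH2:5]C)Nc1ccc(cc1)-c1ccc(cc1)F.[Br-:7]`, O8 carries the formal negative charge and is bonded to the ring carbon C4, whose ring neighbours are a nitrogen atom and the carbon that bears the arylamino group. The aryl part of that group is a biphenyl unit with one fluorine. In the bromoethane, C5 bears Br7, a methyl group and two hydrogens. As drawn, the step is a halide displacement at carbon by an aryloxide. As drawn, the O8-C5 bond forms and the C5-Br7 bond breaks. In the product O8 bears the ethyl group and C4, and Br7 is a bromide ion.

How high is the saddle point between these two sides? And is that height a single number, or does it depend on the kind of energy and on the zero of the count? Any answer needs a convention: gas-phase electronic energy is meant, measured from the separated molecules, where nothing else is named. A neural network potential named OrbMol v2 yielded both energies and geometries. The step has a 5.2 kcal/mol barrier in electronic energy above the separate molecules. The path was followed from a single initial conformer.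

What becomes of this figure in another kind of energy? The treatment of low modes after Grimme gives each vibration an entropy between that of a harmonic oscillator and that of a free rotor, closer to the rotor the softer the vibration, and keeps zero-point energy and enthalpy harmonic. Free energy with that treatment is the next kind in hand. On the scale of free energy (Grimme's treatment of low modes, 1 atm and 298 K), the barrier counted from the separated molecules is 12.7 kcal/mol above its value in electronic energy. That places the step at a 17.9 kcal/mol barrier in free energy above the isolated molecules.

From where is the barrier counted? Two partners allow two answers: the isolated molecules, or the pair that the two form. The electronic barrier is 11.7 kcal/mol higher from the complex of the two partners than from the separated molecules. That second count gives a 16.9 kcal/mol barrier in electronic energy above the partners' complex. Beside it stands a 17.6 kcal/mol barrier in free energy above the complex of the two partners. The potential stands in for ωB97M-V with def2-TZVPD.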